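B: In `C[c:6]1[n:1][n:2][c:8](-c2ccc(C(=O)Nc3nc4nsnc4c(=O)[nH]3)cc2)[n:10][n:5]1.C1C[C@@H]2C[C@H]1[CH:11]=[CH:4]2>>C[C@@:6]12[N:1]=[N:2][C@@:8](c3ccc(C(=O)Nc4nc5nsnc5c(=O)[nH]4)cc3)([N:10]=[N:5]1)[C@@H:11]1[C@H]3CC[C@H](C3)[C@H:4]21`, which of the two new carbon-carbon bonds is the longer at the transition state?

A: In kind, the step is a cycloaddition of an alkene to a tetrazine, as far as the bicycle that still holds nitrogen. The substrate is the first molecule drawn, and its ring runs C6, N1, N2, C8, N10, N5. The norbornene is the second, with its double bond between C11 and C4.

B: What has to change between the two sides?

A: C8-C11 forms and C6-C4 forms. C11-C4 turns into a single bond. In the ring, N1-N2 and N10-N5 rise to double bonds, while N2-C8, C8-N10, C6-N1 and C6-N5 drop to single bonds.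

B: What sits on the reacting atoms?

A: C6 carries a methyl group. C8 carries a benzene ring, and that ring bears the amide that links it to the fused heterocycle. C11 and C4 each carry one hydrogen and belong to the bridged ring frame of the norbornene.

B: So the two ends of the substrate's ring differ. Do the two new bonds differ at the transition state?

A: C8-C11 at the saddle point, 2.19 Å, is longer than C6-C4, 2.15 Å.

B: How far has each bond changed?

A: For that, GFN2-xTB provided both the charges and the Wiberg bond orders. The structure has a C8-C11 bond order of 0.27 at the saddle and a C6-C4 bond order of 0.30.

B: And the old double bond, C11-C4?

A: Here we find a C11-C4 bond order of 1.51.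

B: What of the substrate's ring?

A: On the C8 side stand an N2-C8 bond order of 1.25 and a C8-N10 bond order of 1.22. On the C6 side stand a C6-N1 bond order of 1.25 and a C6-N5 bond order of 1.22. The two nitrogen-nitrogen bonds show an N1-N2 bond order of 1.52 and an N10-N5 bond order of 1.56.

B: Which partner gives electrons?

A: The norbornene has given up electron density at the transition state, and the substrate has taken up electron density at the transition state.

B: Now the energy. How large is the barrier?

A: Here barriers are counted from the separated molecules, as gas-phase electronic energy. Both geometries and energies were obtained with OrbMol v2 (a neural network potential). The potential approximates ωB97M-V/def2-TZVPD. Energies and geometries both carry a correction from a small network trained on like steps at the potential's target DFT level. The computation gives a barrier that comes to 7.7 kcal/mol. A single initial conformer lies behind the barrier.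

B: And the product side?

A: The step closes with an energy change of -29.6 kcal/mol between the separate, relaxed molecules of the two sides.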